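`Clc1ccc([CH:2]=[N+:5]=[N-:7])cc1.C[C:4]#[CH:8]>>C[C:4]1=[CH:8][C@H:2](c2ccc(Cl)cc2)[N:5]=[N:7]1`

`COC(=O)[CH:2]=[N+:5]=[N-:7].C[C:4]#[CH:8]>>COC(=O)[C@H:2]1[N:5]=[N:7][C:4](C)=[CH:8]1`

Read from left to right, both reactions drawn here are of one class: each is a 1,3-dipolar cycloaddition of a diazo compound to an alkyne.

What stays the same in both reactions is the alkyne partner, propyne, and the three-atom diazo chain C2, N5, N7. In propyne, C8 is the terminal carbon, bearing a hydrogen, and C4 is the internal carbon, bearing the methyl group. The diazo chain has a formal positive charge on N5 and a formal negative charge on N7; C2 carries one hydrogen and one further group. Two bonds form in each reaction: C2-C8 joins the diazo carbon to the terminal alkyne carbon, and N7-C4 joins the outer nitrogen to the internal alkyne carbon. Neither drawing has a bond that breaks. C2-N5 drops to a single bond, and C8-C4 drops to a double bond.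

The one group that is changed sits directly on C2, an atom that gains a bond. In the 4-chlorophenyl member it is a benzene ring bearing chlorine para to its junction with C2; in the methoxycarbonyl member it is a methyl ester joined to C2 through its carbonyl carbon. Each product is a five-membered ring of C2, N5, N7, C4 and C8, with double bonds between N5 and N7 and between C4 and C8. C2 there is a saturated ring carbon bearing a hydrogen and the changed group.

All barriers here are electronic energies in the gas phase; no lower barrier is named where the two lie within 1.0 kcal/mol; no structure is optimised anew for either level: the geometries are those of B3LYP-D3(BJ)/def2-SVP; the two barriers have the same kind of zero: the separated molecules.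

The 4-chlorophenyl member's barrier stands at 20.1 kcal/mol and the methoxycarbonyl member's at 22.0 kcal/mol at B3LYP/def2-SVP: the two lie 1.9 kcal/mol apart, and the 4-chlorophenyl member has the lower barrier.

For the 4-chlorophenyl member the barrier at B3LYP-D3(BJ)/def2-SVP is 14.1 kcal/mol, for the methoxycarbonyl member it is 16.4 kcal/mol: the two lie 2.3 kcal/mol apart, and the 4-chlorophenyl member has the lower barrier.

The change from B3LYP/def2-SVP to B3LYP-D3(BJ)/def2-SVP moves the 4-chlorophenyl member's barrier by -6.0 kcal/mol and the methoxycarbonyl member's by -5.6 kcal/mol; the methoxycarbonyl member's barrier less the 4-chlorophenyl member's makes a gap of +1.9 kcal/mol before the change and of +2.3 kcal/mol after, a move of 0.4 kcal/mol.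

Among 407 counted pairs that 380 reactions of the class form, a single barrier moves by a median of 7.0 kcal/mol, the gap of a pair by a median of 0.7 kcal/mol, signs left aside; eight of ten gaps stay within 1.7 kcal/mol; counted over the 283 pairs whose gap is called at B3LYP/def2-SVP: the same order at B3LYP-D3(BJ)/def2-SVP in 221, the other order in 13, too close to call in 49; this pair is among those counted.

Should a further pair of this class come up, take the gap at B3LYP/def2-SVP as the estimate of the gap at B3LYP-D3(BJ)/def2-SVP, usually to within 1.7 kcal/mol; the barriers themselves move at least twice as far: 7.0 kcal/mol in the median against 0.7 kcal/mol; how true either level is lies outside these numbers.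

With 0.4 kcal/mol, the move of this pair's gap lies within the allowance of 1.7 kcal/mol; the pair's order holds: the 4-chlorophenyl member has the lower barrier at B3LYP/def2-SVP and at B3LYP-D3(BJ)/def2-SVP.

How often such an estimate holds was counted on some computed cases of the class; for further cases it may hold less often.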